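In the reaction `Fc1cccc([CH:8]=[CH2:6])c1.C[C:3](=[O:10])[O:5][OH:7]>>Fc1cccc([C@@H:8]2[CH2:6][O:7]2)c1.C[C:3]([OH:10])=[O:5]`, three bonds form, C6-O7, C8-O7 and H7-O10, and two break, O7-H7 and O7-O5. Three further bonds change order as drawn: C6-C8 drops to a single bond, C3-O10 drops to a single bond, and O5-C3 rises to a double bond. The reactants are the alkene `[CH2:6]=[CH:8]c1cccc(F)c1`, whose vinyl group has C8 on the benzene ring and C6 at its methylene end, and peracetic acid `C[C:3](=[O:10])[O:5][OH:7]`, whose chain runs from C3 through O5 to O7, with H7 on O7 and O10 doubly bonded to C3. O7 is the atom that travels: it starts with bonds to O5 and H7 and ends with bonds to C6 and C8. The two alkene carbons each take one bond to O7 and remain joined to each other by a single bond. O5 loses O7 and takes up a second bond to C3. C3 holds four bonds on both sides, which requires O10 to give up one of its two bonds to C3, and O10 then takes up H7. H7 passes from one oxygen of the acid to another, and the two oxygens on C3 exchange roles: O10 is the hydroxyl oxygen of `C[C:3](=[O:5])[OH:10]`, and O5 is its carbonyl oxygen. The other product, `Fc1cccc([C@@H:8]2[CH2:6][O:7]2)c1`, holds a three-membered ring of two carbons and one oxygen. In it C8 bears the fluorinated benzene ring and is drawn as a stereocentre, and C6 remains a methylene group. The fluorine, meta to the vinyl group, and the methyl group on C3 appear in none of these changes. All eight changes belong to one reaction step with one saddle point, and the height of that saddle point is the next question.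

Energies are electronic, at B3LYP-D3(BJ)/def2-SVP; the barrier is counted from the complex of the two partners; each number in a solvent rests on single points at the gas-phase geometries and is set against the gas phase; 0.5 kcal/mol or less counts as about the same. For this transfer of O7 the calculation finds a barrier of 21.1 kcal/mol in the gas phase. The conductor-like model lowers the barrier by 3.0 kcal/mol in acetonitrile and lowers it by 1.6 kcal/mol in toluene. SMD lowers the barrier by 2.5 kcal/mol in acetonitrile and lowers it by 1.5 kcal/mol in toluene. For each solvent the two continuum models, the conductor-like one and SMD, give barriers within 0.5 kcal/mol of each other. By charge is meant the IAO charge. The named atoms are C6 and C8 of the vinyl group, the peroxide oxygens O5 and O7, the acid hydrogen H7, and the carbonyl carbon C3 with its oxygen O10; at them C6-O7, C8-O7 and H7-O10 form, O7-H7 and O7-O5 break, C6-C8 and C3-O10 drop to single bonds, and O5-C3 rises to a double bond. The named atoms bear about as much charge, whatever its sign, at the transition state as at the reactant end of the path. In every 100 steps computed alike whose named atoms bear about as much charge, signs aside, at the transition state, acetonitrile in the conductor-like model lowers the barrier in 51, raises it in 16 and leaves it about the same in 33: this step belongs to the 51 with the lower barrier; in SMD acetonitrile lowers this step's barrier.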